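Student: When `[N-]=[N+]=Cc1ccccc1` adds to `C=CSC`, where along the path does the energy peak, and how do the two new bonds stand there?

Tutor: Start with what the drawings show. In `c1ccc([CH:1]=[N+:7]=[N-:5])cc1` the carbon C1 carries a phenyl ring and a hydrogen and is double-bonded to N7. N7 bears the formal positive charge, and the terminal N5 bears the negative one. In `CS[CH:9]=[CH2:6]` the carbon C9 carries the methylthio group, while C6 is a plain methylene end. The product `CS[C@H:9]1[N:5]=[N:7][C@H:1](c2ccccc2)[CH2:6]1` is a ring of five atoms made of C1, N7, N5, C9 and C6. Reading reactants against product, C1-C6 forms and N5-C9 forms. C1-N7 drops to a single bond, and C6-C9 drops to a single bond. The phenyl-bearing carbon is thus joined to the methylene end, and the terminal nitrogen to the carbon that holds sulfur.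

Three questions are open. Is there any stop on the way? Where does the transition state lie? How do the lengths and bond orders of C1-C6 and N5-C9 stand at given points of the path?

Two conventions are needed for what comes. On the bonding side, bond orders are Wiberg bond orders in the IAO basis and charges are IAO charges. On the energy side, unless something else is named, an energy here is an electronic energy at B3LYP-D3(BJ)/def2-SVP in the gas phase, and a barrier is counted from the complex of the two partners.

As for stops on the way, the path has a single stage. At the saddle point the reacting atoms form a ring of five atoms, and the transition state comes at 38% of the stretch of the path in which the bonds change. In terms of bonding, judged by how far the bond changes have come, the transition state is early.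

How high is that point? The path tops out with a barrier of 18.5 kcal/mol in electronic energy above the complex of the two partners at B3LYP-D3(BJ)/def2-SVP in the gas phase. On the same geometries, a second functional yields a barrier of 20.2 kcal/mol in electronic energy above the complex of the two partners at ωB97M-V/def2-TZVP//B3LYP-D3(BJ)/def2-SVP in the gas phase.

Now walk past the top and look at the two contacts that close the ring. Keep an eye on each distance and on the bond order beside it: at 48% of the stretch of the path in which the bonds change the electronic energy at B3LYP-D3(BJ)/def2-SVP in the gas phase is 17.0 kcal/mol above the complex of the two partners, with C1-C6 at 2.05 Å (bond order 0.54), N5-C9 at 2.21 Å (0.42).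

Each new bond also has a marker of its own progress. For the carbon-carbon contact, C1-C6 is half changed at 45% of the stretch of the path in which the bonds change. For the nitrogen-carbon contact, N5-C9 is half changed at 53% of that stretch.

What remains is the product end of the stretch. There the thing to inspect is how the two ring-closing bonds stand, and where the energy has arrived relative to the complex: at 99% of the stretch of the path in which the bonds change the electronic energy at B3LYP-D3(BJ)/def2-SVP in the gas phase is 17.1 kcal/mol below the complex of the two partners, with C1-C6 at 1.58 Å (bond order 0.96), N5-C9 at 1.64 Å (0.88).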